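`[BH3-:6][NH3+:8].CC(C)(c1ccco1)[CH:4]=[O:3]>>[BH2:6][NH2:8].CC(C)(c1ccco1)[CH2:4][OH:3]`

`[BH3-:6][NH3+:8].CC(C)(c1ccncc1)[CH:4]=[O:3]>>[BH2:6][NH2:8].CC(C)(c1ccncc1)[CH2:4][OH:3]`

The pair shown is made of two reactions of a single class: from left to right as drawn, a transfer of two hydrogens from an amine borane to a carbonyl group each time.

Both members start from one amine borane, in which boron B6 bears three hydrogens, H6 among them, and a formal negative charge, while nitrogen N8 bears three hydrogens, H8 among them, and a formal positive charge. Both members also end in one boron-nitrogen molecule, with two hydrogens on B6, two on N8 and neither formal charge. The second molecule on the left-hand side of each reaction is an aldehyde with carbonyl carbon C4 and carbonyl oxygen O3; on the right-hand side it is a primary alcohol. The right-hand side has two new bonds, H8-O3 and H6-C4. The bonds H8-N8 and B6-H6 are lost, and C4-O3 drops to a single bond. The one group changed is the ring: a 2-furyl group with five ring atoms in the 2-furyl member, a 4-pyridyl group with six ring atoms in the 4-pyridyl member. On both sides of each reaction, the ring stands on a carbon that carries two methyl groups and is bonded to C4. That carbon separates the ring from C4, and that carbon and C4 separate it from O3.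

What is compared throughout is the electronic reaction energy in the gas phase; either member's reaction energy is a difference between the separate, relaxed molecules of the two sides: right-hand side less left-hand side; the same structures, those optimised at B3LYP-D3(BJ)/def2-SVP, are used at both levels; a difference of 1.0 kcal/mol or less is too close to call; above that, the lower reaction energy is the more negative or less positive one.

At B3LYP-D3(BJ)/def2-SVP the reaction energy of the 2-furyl member is -23.9 kcal/mol and that of the 4-pyridyl member -22.7 kcal/mol; the two differ by 1.2 kcal/mol, with the 2-furyl member the lower.

The 2-furyl member's reaction energy at B3LYP-D3(BJ)/def2-TZVP amounts to -23.7 kcal/mol, the 4-pyridyl member's to -23.3 kcal/mol; the two differ by 0.4 kcal/mol: too close to call.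

On paper, the 4-pyridyl member's reaction forwards and the 2-furyl member's backwards add up to an exchange, whose energy is the 4-pyridyl member's reaction energy less the 2-furyl member's.

From B3LYP-D3(BJ)/def2-SVP to B3LYP-D3(BJ)/def2-TZVP, +0.2 kcal/mol is the shift of the 2-furyl member's reaction energy and -0.6 kcal/mol that of the 4-pyridyl member's; that takes the difference from +1.2 kcal/mol to +0.4 kcal/mol: a change of 0.8 kcal/mol.

From 249 reactions of this class 271 pairs were formed and counted: this change of level shifts a reaction energy by 0.5 kcal/mol and the difference within a pair by 0.4 kcal/mol, median sizes; in eight pairs out of ten the difference changes by at most 1.0 kcal/mol; for the 198 pairs that can be ranked at B3LYP-D3(BJ)/def2-SVP, the ranking at B3LYP-D3(BJ)/def2-TZVP is the same in 187, reversed in none and too close to call in 11; this pair was itself counted.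

For one more pair from the class, take the difference at B3LYP-D3(BJ)/def2-TZVP to be its value at B3LYP-D3(BJ)/def2-SVP: within 1.0 kcal/mol of that value eight times out of ten; the lower member stays the lower in 187 of 198 pairs that can be ranked; one reaction energy alone shifts by 0.5 kcal/mol in the median, more than the 0.4 kcal/mol of a difference but short of double; agreement between the two settings is counted; the accuracy of either level is a separate matter.

In this pair the difference changes by 0.8 kcal/mol, within the rule's 1.0 kcal/mol; the 2-furyl member lies lower at B3LYP-D3(BJ)/def2-SVP, while at B3LYP-D3(BJ)/def2-TZVP no lower member can be named.

How often such an estimate holds was counted on some computed cases of the class; for further cases it may hold less often.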